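The bonds to be made and broken are read from the labels of the reaction as drawn: `C[N-:3][N+:5]#[C:6]C(F)(F)F.C[C:1](C)=[CH2:9]>>C[N:3]1[N:5]=[C:6](C(F)(F)F)[C:1](C)(C)[CH2:9]1`. As drawn, from left to right, this step is a 1,3-dipolar cycloaddition of a nitrile imine to an alkene.

Two bonds form, C6-C1 and N3-C9, and each joins an end of the nitrile imine `C[N-:3][N+:5]#[C:6]C(F)(F)F` to an end of the alkene `[CH2:9]=[C:1](C)C`. No atom pair is drawn as coming apart; the other changes are changes of bond order. C6-N5 is a triple bond in the nitrile imine and a double bond in the product. C1-C9 drops to a single bond. N3-N5 is drawn as a single bond on both sides of the arrow.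

The nitrile imine is a chain of three reacting atoms. N3 carries a methyl group and the negative formal charge. N5, in the middle of the chain, carries the positive formal charge. C6 carries the trifluoromethyl group. In the alkene, which has no formal charge, C1 carries two methyl groups and C9 is a methylene end with two hydrogens. The two ends of each partner are therefore unlike. As drawn, the carbon with the trifluoromethyl group pairs with the carbon that has the two methyl groups, and the nitrogen with the methyl group pairs with the methylene end. At the saddle point of this step the reacting atoms form a ring of five atoms.

The product `C[N:3]1[CH2:9][C:1](C)(C)[C:6](C(F)(F)F)=[N:5]1` has a new five-membered ring of two nitrogens and three carbons, and it has no formal charges. In it C1 bears four carbon neighbours and N3 bears three single bonds.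

Counted from the separated molecules: electronic energies, gas phase, geometries from B3LYP-D3(BJ)/def2-SVP throughout. The barrier of this step: 11.7 kcal/mol at B3LYP/def2-SVP; 3.9 kcal/mol at B3LYP-D3(BJ)/def2-SVP; the move, -7.8 kcal/mol. The 173 steps of its class computed alike show -6.6 kcal/mol in the median for that change, eight of ten between -7.9 kcal/mol and -5.7 kcal/mol: this step lies inside that span. The barrier at B3LYP/def2-SVP with the class's median added came within 1.3 kcal/mol of the barrier at B3LYP-D3(BJ)/def2-SVP in eight of ten or more of these steps: allow for as much on a next step of the class. For this step the sum is 5.1 kcal/mol and the barrier at B3LYP-D3(BJ)/def2-SVP 3.9 kcal/mol: 1.2 kcal/mol apart, within the allowance; with nothing added the two barriers lie 7.8 kcal/mol apart; this step is itself among the 173 steps counted.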